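One bond has to break in `C[C@@:7]1(Br)[CH:8]=[CH:2][C:1]1=O>>C/[C:7](Br)=[CH:8]/[CH:2]=[C:1]=O`, and that is C1-C7; nothing new has to be made between atoms that were apart. I read the drawing like this: the starting material is a four-membered ring with a ketone in it, and the ring carbon next to the ketone carries a methyl group and a bromine. Around the broken bond, the rest of the skeleton has to reshuffle. C8-C7 rises to a double bond, C2-C8 drops to a single bond, and C1-C2 rises to a double bond, which leaves C1 with two double bonds, one to oxygen and one to C2.

As drawn, from left to right, this step is an electrocyclic ring opening of a cyclobutenone to a vinylketene.

What I want from the calculation is plain enough. How high is the climb? From which starting point is it counted? Does the number move when the method changes, and when a solvent is put around the molecule?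

One convention goes down before any energy: what follows is electronic energy at ωB97M-V/def2-TZVP on geometries from B3LYP-D3(BJ)/def2-SVP in the gas phase, with each barrier counted from the reactant at its lowest located minimum, wherever nothing else is named. Breaking C1-C7 and moving the double bonds costs a barrier of 34.9 kcal/mol at ωB97M-V/def2-TZVP//B3LYP-D3(BJ)/def2-SVP in the gas phase, in electronic energy, above the reactant at its lowest located minimum.

That figure needs its starting point spelled out. One molecule goes in here, so there is no partner and no complex to count from. A starting point of its own is the minimum at the reactant end of the path. That count comes to a barrier of 34.9 kcal/mol at ωB97M-V/def2-TZVP//B3LYP-D3(BJ)/def2-SVP in the gas phase, in electronic energy, above the minimum at the reactant end of the path.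

A barrier also carries the method that made it, so I keep the structures fixed and change the energy method alone. Level after level on the same structures (the saddle point and the minima on both sides, from B3LYP-D3(BJ)/def2-SVP), the barrier in electronic energy above the reactant at its lowest located minimum in the gas phase reads 31.8 kcal/mol at B3LYP-D3(BJ)/def2-SVP, 35.9 kcal/mol at M06-2X/6-31G(d), 34.4 kcal/mol at M06-2X/def2-TZVP, 33.2 kcal/mol at PBE0-D3(BJ)/def2-TZVP and 34.9 kcal/mol at ωB97M-V/def2-TZVP. Three of those can be set against the level that made the geometries. With B3LYP-D3(BJ)/def2-SVP as the reference, M06-2X/6-31G(d)//B3LYP-D3(BJ)/def2-SVP gives a barrier, counted from the reactant at its lowest located minimum, that is 4.1 kcal/mol higher, in electronic energy in the gas phase. Next, with B3LYP-D3(BJ)/def2-SVP as the reference, M06-2X/def2-TZVP//B3LYP-D3(BJ)/def2-SVP gives a barrier, counted from the reactant at its lowest located minimum, that is 2.6 kcal/mol higher, in electronic energy in the gas phase. Then, with B3LYP-D3(BJ)/def2-SVP as the reference, PBE0-D3(BJ)/def2-TZVP//B3LYP-D3(BJ)/def2-SVP gives a barrier, counted from the reactant at its lowest located minimum, that is 1.4 kcal/mol higher, in electronic energy in the gas phase.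

Solvent comes last: two solvents, each handled with two continuum models. Going from the gas phase to a conductor-like polarizable continuum model of acetonitrile at B3LYP-D3(BJ)/def2-SVP, in electronic energy, raises the barrier, counted from the reactant at its lowest located minimum, by 1.6 kcal/mol. For the second model of that solvent, going from the gas phase to the SMD (solvation model based on density) continuum model of acetonitrile at B3LYP-D3(BJ)/def2-SVP, in electronic energy, raises the barrier, counted from the reactant at its lowest located minimum, by 2.0 kcal/mol. Turning to the other solvent, going from the gas phase to a conductor-like polarizable continuum model of toluene at B3LYP-D3(BJ)/def2-SVP, in electronic energy, moves the barrier, counted from the reactant at its lowest located minimum, by 0.9 kcal/mol: the two values count as about the same. With its second model, going from the gas phase to the SMD (solvation model based on density) continuum model of toluene at B3LYP-D3(BJ)/def2-SVP, in electronic energy, raises the barrier, counted from the reactant at its lowest located minimum, by 1.3 kcal/mol.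

That leaves the destination. The ring is gone in `C/C(Br)=C/C=C=O`, and the former ring carbons now form an open chain. The step has a reaction energy of -3.6 kcal/mol at ωB97M-V/def2-TZVP//B3LYP-D3(BJ)/def2-SVP in the gas phase, in electronic energy, between the minima at the two ends of the path. The calculation also shows a reaction energy of -7.1 kcal/mol at B3LYP-D3(BJ)/def2-SVP in the gas phase, in electronic energy, between the minima at the two ends of the path.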